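How far along its path does the saddle point of the step `O=[S@:7]1[CH2:3][C:4](F)=[CH:9][CH2:2][O:5]1>>O=[S:7]=[O:5].F[C:4](=[CH2:3])[CH:9]=[CH2:2]` lie, and where does that place the step among others of its class?

Fluorine sits on C4, a reacting atom, and it is the one group other than hydrogen on the carbon framework. C4 carries the double bond to C9 and is also bonded to the methylene carbon C3. C9 bears one hydrogen and is bonded to the second methylene carbon, C2. C3 and C2 each bear two hydrogens, and each is bonded to a heteroatom of the ring: C3 to the sulfur S7, C2 to the oxygen O5. S7 carries a doubly bonded oxygen outside the ring, which stands next to the reacting atoms C3 and O5, and it is drawn as a stereocentre. The ring of the reactant `O=[S@:7]1[CH2:3][C:4](F)=[CH:9][CH2:2][O:5]1` has six members as drawn: S7, C3, C4, C9, C2 and O5.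

As drawn, from left to right, this step is a retro-hetero-Diels-Alder loss of sulfur dioxide from a sultine to a diene.

The account of the step starts from the ring. Two ring bonds break: C3-S7, which joins the sulfur to a methylene carbon, and C2-O5, which joins the other methylene carbon to the ring oxygen. The remaining four changes are changes of bond order between atoms that are already bonded. C3-C4 rises to a double bond. C9-C2 rises to a double bond. C4-C9 drops to a single bond. O5-S7 rises to a double bond. One molecule thus gives two. S7 leaves with O5 and with the oxygen it already carries as `O=[S:7]=[O:5]`, and the stereocentre at sulfur is gone in this product. The four carbons stay linked as a chain in the diene `[CH2:2]=[CH:9][C:4](=[CH2:3])F`, whose two ends are the methylene carbons C3 and C2. Fluorine stays on C4, which is now an inner carbon of the diene. The transition state has the shape exo, and its reacting atoms form a ring of six atoms: C3, C4, C9, C2, O5 and S7. The two distances to watch along the path are those of C3-S7 and C2-O5.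

Energies are electronic, at B3LYP-D3(BJ)/def2-SVP in the gas phase, counted from the minimum at the reactant end of the path; how far a bond has come means the share made of its change in Wiberg bond order between the path's two ends. 19.4 kcal/mol is the barrier, +8.0 kcal/mol the reaction energy. At the saddle point C3-S7 measures 2.31 Å (bond order 0.41) and C2-O5 measures 1.95 Å (bond order 0.41). At the saddle point the two breaking bonds have come 56% of their way on the mean; its class, 63 steps computed alike, has a median of 56%, with eight of ten from 52% to 57%: this step lies at that median. Halved at the median of their reaction energies, +7.4 kcal/mol, these steps show a median of 54% at the saddle points of the less uphill half and of 56% in the other half: in this class the bonds have come less far at the saddle points of the less uphill steps; this step is of the more uphill half. Its class beside two others computed alike, in the order of their median reaction energies; each gives that median and the median of how far the bonds have come at the saddle points: a 1,3-dipolar cycloaddition of a nitrile sulfide to an alkyne, 357 steps: -75.0 kcal/mol, 18%; a Diels-Alder reaction of an azine with an alkene, 219 steps: -6.8 kcal/mol, 42%; this step's class, 63 steps: +7.4 kcal/mol, 56%. In this step's class the bonds have come within 4 points of the class's median in eight of ten or more of the steps: so much to allow for on a next step of the class; less far the less uphill that next step is. At the more reliable ωB97M-V/def2-TZVP the median reaction energy for the 1,3-dipolar cycloaddition of a nitrile sulfide to an alkyne would be about -83 kcal/mol in place of -75.0 kcal/mol. At ωB97M-V/def2-TZVP the median reaction energy for the Diels-Alder reaction of an azine with an alkene would be about -13 kcal/mol in place of -6.8 kcal/mol.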